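`N#CC[N+:3](=[CH2:6])[CH-:7][C:10]1=[C:9]([CH3:8])CCCC1>>N#CC[N:3]([CH3:6])/[CH:7]=[C:10]1/CCCC[C:9]1=[CH2:8]`

`C[N+:3](=[CH2:6])[CH-:7][C:10]1=[C:9]([CH3:8])CCCC1>>C[N:3]([CH3:6])/[CH:7]=[C:10]1/CCCC[C:9]1=[CH2:8]`

The two reactions shown share their class: either one, taken from left to right as drawn, is a [1,6] shift of hydrogen from a methyl group, cis to the dipole on the far carbon of the vinyl group, to the methylene end of a vinyl azomethine ylide, giving an N-methyl-1-aminodiene.

The single change between the two structures is the group on N3: cyanomethyl in the cyanomethyl member, methyl in the methyl member. The left-hand side of each reaction is a vinyl azomethine ylide, with a positive formal charge on N3 and a negative one on C7. N3 is doubly bonded to the methylene carbon C6 and singly bonded to C7. C7 is attached to C10 of a six-membered ring, C10 is doubly bonded to C9, and C9 carries the methyl carbon C8, which holds H8. The right-hand side of each reaction is a neutral aminodiene. In both reactions the H8-C6 bond forms and the H8-C8 bond breaks. C6 is a methyl carbon on the right-hand side, and C8 is a methylene carbon. C8-C9 rises to a double bond, C10-C7 rises to a double bond, C9-C10 drops to a single bond and N3-C6 drops to a single bond. The formal charges on N3 and C7 are gone. On both sides the changed group is bonded directly to N3, an atom whose bond to C6 changes; in the cyanomethyl member the cyano group stands one carbon away from N3.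

Either member's reaction energy is a difference between the reactant and the product, each at its lowest located minimum: right-hand side less left-hand side; what is compared throughout is the electronic reaction energy in the gas phase; lower means more negative or less positive, and a lower member is named only where the two differ by more than 1.0 kcal/mol; structures are not part of the comparison: reactants and products are those optimised at B3LYP-D3(BJ)/def2-SVP for both levels. The cyanomethyl member's reaction energy at B3LYP-D3(BJ)/def2-SVP amounts to -25.5 kcal/mol, the methyl member's to -21.2 kcal/mol; the cyanomethyl member's reaction energy is the lower of the two, by 4.3 kcal/mol. At ωB97M-V/def2-TZVP, -29.7 kcal/mol is computed as the reaction energy of the cyanomethyl member, -24.0 kcal/mol as that of the methyl member; the difference comes to 5.7 kcal/mol, and the lower value belongs to the cyanomethyl member. On paper, the methyl member's reaction forwards and the cyanomethyl member's backwards add up to an exchange, whose energy is the methyl member's reaction energy less the cyanomethyl member's. From B3LYP-D3(BJ)/def2-SVP to ωB97M-V/def2-TZVP, -4.2 kcal/mol is the shift of the cyanomethyl member's reaction energy and -2.8 kcal/mol that of the methyl member's; the difference was +4.3 kcal/mol and becomes +5.7 kcal/mol: a change of 1.4 kcal/mol. From 63 reactions of this class 58 pairs were formed and counted: 0.6 kcal/mol is the median size of a difference's change, 4.7 kcal/mol that of a reaction energy's shift; in eight pairs out of ten the change is 1.1 kcal/mol or less; 51 pairs can be ranked at B3LYP-D3(BJ)/def2-SVP, and at ωB97M-V/def2-TZVP the ranking is unchanged in 48, reversed in none and lost, as too close, in 3; this pair is one of the pairs counted for the class. Given a further pair from this class, the difference at ωB97M-V/def2-TZVP can be put equal to the one at B3LYP-D3(BJ)/def2-SVP, a rule that is off by 1.1 kcal/mol or less eight times out of ten; in 48 of the 51 ranked pairs the lower member stays the same; a difference changes by 0.6 kcal/mol in the median, a reaction energy on its own shifts by 4.7 kcal/mol: at least twice as much; the accuracy of either level is not what these counts test. The rule, applied to this pair, misses by 1.4 kcal/mol, outside the 1.1 kcal/mol allowed; and the cyanomethyl member keeps the lower reaction energy from B3LYP-D3(BJ)/def2-SVP to ωB97M-V/def2-TZVP.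

How often such an estimate holds was counted on some computed cases of the class; for further cases it may hold less often.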